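You asked: when `CC/[CH:4]=[N+:9](/C)[CH2-:6]` meets `CC[C:2]#[C:1]C`, how can I tell which way round they join?

Which alkyne carbon, C1 or C2, ends up bonded to C4?

Let us read the structures before any number. In the molecule with the nitrogen, C4 carries an ethyl group and a hydrogen and stands double-bonded to N9. N9 bears a methyl group and the formal positive charge, and C6 is a methylene end with the formal negative charge. The chain C4, N9, C6 offers two carbon ends. The other molecule is an alkyne with a triple bond between C1 and C2: C1 carries a methyl group, C2 an ethyl group. Each carbon end has to find one alkyne carbon, and two bonds form.

That leaves a fork. Path 1 runs `CC/[CH:4]=[N+:9](/C)[CH2-:6].CC[C:2]#[C:1]C>>CC[C@H:4]1[N:9](C)[CH2:6][C:2](CC)=[C:1]1C`. On it C4-C1 forms and C6-C2 forms, and the product is `CCC1=C(C)[C@@H](CC)N(C)C1`. Path 2 pairs the atoms the other way: `CC/[CH:4]=[N+:9](/C)[CH2-:6].CC[C:2]#[C:1]C>>CC[C@@H:4]1[N:9](C)[CH2:6][C:1](C)=[C:2]1CC`. On it C4-C2 forms and C6-C1 forms, and the product is `CC[C:2]1=[C:1](C)[CH2:6][N:9](C)[C@H:4]1CC`. Each product has a ring of five atoms holding C4, N9, C6, C1 and C2. C4-N9 drops to a single bond on both paths, and the link between C1 and C2 is a double bond in the ring. Path 1 places the methyl-bearing C1 on C4, path 2 the ethyl-bearing C2.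

Some questions stay open. How long are the new bonds at each transition state, and has one of them come further than the other? How high is each barrier? Does anything separate the two paths?

To speak of how far a bond has come we need a yardstick: the bond orders are of Wiberg's kind, in the IAO basis, at B3LYP-D3(BJ)/def2-SVP.

Take path 1. At its transition state the reacting atoms form a ring of five atoms, and the optimised structure has lengths of 2.49 Å for C4-C1 and 2.47 Å for C6-C2 at the transition state of path 1. Which of the two new bonds has come further? Here C6-C2 and C4-C1 are about equally far along at the transition state of path 1. Now path 2, whose reacting atoms also form a ring of five atoms: its saddle point has lengths of 2.47 Å for C4-C2 and 2.49 Å for C6-C1 at the transition state of path 2. For its two new bonds, C6-C1 and C4-C2 are about equally far along at the transition state of path 2. Where along the way do these saddle points stand? The transition state is early in both paths.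

Now the energies. Unless something else is named, barriers are counted from the separated molecules and given in electronic energy, in the gas phase, at ωB97M-V/def2-TZVP//B3LYP-D3(BJ)/def2-SVP. Both paths start from the same two molecules. How high is each barrier? The barrier in electronic energy above the separated molecules at ωB97M-V/def2-TZVP//B3LYP-D3(BJ)/def2-SVP in the gas phase on path 2, 5.0 kcal/mol, and that on path 1, 5.0 kcal/mol, are about the same. Laid side by side, the barrier in electronic energy above the separated molecules at ωB97M-V/def2-TZVP//B3LYP-D3(BJ)/def2-SVP in the gas phase of path 1 and that of path 2 lie 0.0 kcal/mol apart, which counts as about the same. Back to the fork, then: path 2 and path 1 lie too close to name a winner.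

Does anything in the transition states tell the two apart? The two paths are about the same in the mean share of their change in bond order that the two forming bonds have made and the synchronicity, all at the transition state. And the products at the end of each path? The reaction energy in electronic energy between the separate, relaxed molecules of the two sides at ωB97M-V/def2-TZVP//B3LYP-D3(BJ)/def2-SVP in the gas phase on path 2, -84.3 kcal/mol, and that on path 1, -84.1 kcal/mol, are about the same. One last pair of barriers remains: the barrier in electronic energy above the separated molecules at B3LYP-D3(BJ)/def2-SVP in the gas phase on path 2, 1.9 kcal/mol, and that on path 1, 1.9 kcal/mol, are about the same.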